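Look at the two structures with nothing but your eyes. The forecaster thought at once of a ring closure in which a three-atom unit would meet a carbon-carbon double bond. Before we follow that thought, let us fix the names: partner A is `C[Si](C)(C)[C:2]#[N+:4][O-:3]`, which bears C2, O3 and N4, and partner B is `[CH2:5]=[C:7](Cl)C=O`, which bears C5 and C7. The whole step, with its labels, is `C[Si](C)(C)[C:2]#[N+:4][O-:3].O=C[C:7](Cl)=[CH2:5]>>C[Si](C)(C)[C:2]1=[N:4][O:3][CH2:5][C@:7]1(Cl)C=O`. What can you read off the drawing yourself? C2 carries the trimethylsilyl group, and C7 carries a chlorine atom and the aldehyde group, while C5 is a plain methylene end. C2-C7 forms and O3-C5 forms, so a ring of five atoms closes in the product.

Now the reasoning. The forecaster reasoned that the cost would lie in bending the linear three-atom unit and in bringing the two pi systems face to face. It reasoned that the loaded C7 and the silyl-bearing C2 would be slow to approach each other, so that this contact should stay the longer of the two at the saddle point. The oxygen end should reach the open methylene carbon more easily, the forecaster argued, and that contact was expected to be the shorter one. For the barrier, the forecaster judged that the substitution at both carbons and an unfavourable electronic pairing would push the cost to the upper end for this kind of ring closure. It also expected that bringing two molecules into one would add to the free energy. With both new contacts pictured as still long, the forecaster concluded that the transition state would come early on the path.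

So much for what you can do with your eyes alone. What does the optimised saddle point look like? The reacting atoms form a ring of five atoms there, with the aldehyde carbonyl group s-trans to the reacting C5-C7 double bond, and the structure has a single imaginary frequency of 463i cm-1. Take the carbon-carbon contact: the calculation finds C2-C7 measuring 2.21 Å at the transition state. On that distance, the forecast of 2.45 Å for C2-C7 was 0.24 Å too long. For scale, the path ends with C2-C7 measuring 1.53 Å at the product end of the path.

And the contact to oxygen? In the same structure you find O3-C5 measuring 1.97 Å at the transition state. The forecast of 2.15 Å for O3-C5 was 0.18 Å too long. The finished ring has O3-C5 measuring 1.43 Å at the product end of the path.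

Lengths are one way of asking how far a bond has come; bond orders are another. A word on the convention: bond orders are Wiberg bond orders in the IAO basis and charges are IAO charges, at B3LYP-D3(BJ)/def2-SVP. By that count, C2-C7 has covered 33% of the way to its product bond order at the transition state, and O3-C5 has covered 43% of the way to its product bond order. You can also take the mean: on average the two forming bonds stand at 38% of their change in bond order. Where on the path does that place the saddle point? The blind forecast that the transition state would be early holds: the transition state is early.

What remains is the height. You need to know how the energies are counted, and the convention is this: unless something else is named, an energy here is a free energy (low modes after Grimme, 1 M) at B3LYP-D3(BJ)/def2-TZVP on geometries from B3LYP-D3(BJ)/def2-SVP in the gas phase, and a barrier is counted from the separated molecules. Start with what it costs to shape each molecule for the encounter. Here the electronic distortion energy of partner B at B3LYP-D3(BJ)/def2-SVP in the gas phase, 9.3 kcal/mol, is smaller than that of partner A, 27.4 kcal/mol. Against these costs stands the pull between the two distorted molecules, and the 27.4 kcal/mol of electronic energy to distort partner A, the 9.3 kcal/mol of electronic energy to distort partner B and the electronic interaction energy of -27.1 kcal/mol between them add up to the barrier of 9.6 kcal/mol in electronic energy above the separated molecules at B3LYP-D3(BJ)/def2-SVP in the gas phase. How high is the climb in free energy? The computed path has a barrier in free energy (low modes after Grimme, 1 M) above the separated molecules at B3LYP-D3(BJ)/def2-TZVP//B3LYP-D3(BJ)/def2-SVP in the gas phase that comes to 26.2 kcal/mol. Set against this number, the blind forecast of 24.5 kcal/mol for the barrier in free energy (low modes after Grimme, 1 M) above the separated molecules at B3LYP-D3(BJ)/def2-TZVP//B3LYP-D3(BJ)/def2-SVP in the gas phase was 1.7 kcal/mol too low, which counts as a hit.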